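`CC(C)(F)[C:4]#[CH:5].C[BH:7]C>>CC(C)(F)[C:4](=[CH2:5])[B:7](C)C`

`CC(C)(c1ccco1)[C:4]#[CH:5].C[BH:7]C>>CC(C)(c1ccco1)[C:4](=[CH2:5])[B:7](C)C`

Taken from left to right as drawn, the one reaction is a hydroboration of an alkyne by a free monomeric borane, boron and hydrogen adding to one side over four centres and so is the other.

The single change between the two structures is one group: a fluorine atom in the fluoro member, and a furan ring, bound through the ring carbon beside its oxygen, in the 2-furyl member. On the left-hand side of each reaction stand two molecules: an alkyne, with C4 and C5 joined by a triple bond and C5 as its terminal carbon, and a borane, whose B7 bears two methyl groups and H7. On the right-hand side stands one molecule, an alkene with B7 on C4 and a methylene end at C5. This molecule has two bonds that the left-hand side lacks, C4-B7 and C5-H7. The B7-H7 bond is gone. C4-C5, a triple bond on the left-hand side, is a double bond on the right-hand side. The changed group stands on the carbon bonded to C4, a carbon that also carries two methyl groups, and that carbon has no bond among these changes. On the left-hand side it is attached to the alkyne at C4; on the right-hand side it is attached to the alkene at C4, the atom that bears B7.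

Right-hand side less left-hand side, taken between the separate, relaxed molecules of the two sides: that is either member's reaction energy; neither the level nor the medium changes: each number is a reaction energy at B3LYP-D3(BJ)/def2-SVP in the gas phase; reaction energies are ranked with their signs, the more negative being the lower, and not ranked at 1.0 kcal/mol or less apart; the four numbers rest on the structures optimised at B3LYP-D3(BJ)/def2-SVP, on which the harmonic frequencies are computed at the same level; the conditions behind a free energy are an ideal gas at 1 atm for each molecule, and 298.15 K; where two molecules become one, the free motion of two is traded for vibration in one, and the entropy so lost puts the reaction energy in free energy above the electronic one.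

For the reaction energy in electronic energy the calculation returns -54.9 kcal/mol for the fluoro member and -51.7 kcal/mol for the 2-furyl member; the two differ by 3.2 kcal/mol, with the fluoro member the lower.

In free energy, -38.8 kcal/mol is computed as the reaction energy of the fluoro member, -35.1 kcal/mol as that of the 2-furyl member: the fluoro member is lower in reaction energy by 3.7 kcal/mol.

The difference, the 2-furyl member's reaction energy less the fluoro member's, is what a formal exchange would cost or give: the 2-furyl member's reaction forwards together with the fluoro member's backwards.

As the kind of energy changes, the fluoro member's reaction energy shifts by +16.1 kcal/mol, the 2-furyl member's by +16.6 kcal/mol; with its sign, the difference is +3.2 kcal/mol before and +3.7 kcal/mol after the change, 0.5 kcal/mol apart.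

From 50 reactions of this class 75 pairs were formed and counted: 0.5 kcal/mol is the median size of a difference's change, 15.7 kcal/mol that of a reaction energy's shift; in eight pairs out of ten the change is 0.8 kcal/mol or less; a lower member is named in electronic energy in 50 pairs; in free energy that member stays lower in 47, gives way in none, and the call is too close in 3; this pair is part of that count.

If the pair is a new one of this class, the difference in electronic energy serves as the estimate in free energy, to within 0.8 kcal/mol eight times out of ten; the lower member stays the lower in 47 of 50 pairs that can be ranked; one reaction energy alone shifts by 15.7 kcal/mol in the median, at least double the 0.5 kcal/mol of a difference; the 0.8 kcal/mol reflects how the differences scatter, not how accurate the harmonic treatment is.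

Held against that rule, this pair's difference changes by 0.5 kcal/mol, within the rule's 0.8 kcal/mol; in electronic energy as in free energy, the lower reaction energy belongs to the fluoro member.

How often such an estimate holds was counted on some computed cases of the class; for further cases it may hold less often.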